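The ring in which the bonds change has six atoms, and the reaction as drawn contains all of them: `C[C:3](=[O:6])/[CH:8]=[CH:9]/Cl.CCO[C:7](C)=[CH2:4]>>CCO[C@:7]1(C)[O:6][C:3](C)=[CH:8][C@@H:9](Cl)[CH2:4]1`.

Four of these atoms come from `C[C:3](=[O:6])/[CH:8]=[CH:9]/Cl`: O6, C3, C8 and C9. Here C3 carries a methyl group and the carbonyl oxygen O6, and C9 carries the chlorine. The other two come from `[CH2:4]=[C:7](C)OCC`: C7, which bears a methyl group and the ethoxy group, and C4, its methylene end.

Two bonds form, C9-C4 and O6-C7. C3-O6 drops to a single bond. C8-C3 rises to a double bond. C9-C8 drops to a single bond, and so does C4-C7. The product is `CCO[C@@]1(C)C[C@H](Cl)C=C(C)O1`. The transition state is endo, with methyl as the reference group.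

The step drawn here, read from left to right, is a hetero-Diels-Alder reaction of a heterodiene with an alkene.

How high is the barrier of this step? One saddle point can carry several correct numbers, so the question has two parts: which kind of energy, and counted from where?

Here energies are given in electronic energy at ωB97M-V/def2-TZVP//B3LYP-D3(BJ)/def2-SVP in the gas phase and a barrier is counted from the separated molecules, unless something else is named. Bare electronic energy comes first, and in it the step has a barrier of 19.8 kcal/mol above the separated molecules, in electronic energy at ωB97M-V/def2-TZVP//B3LYP-D3(BJ)/def2-SVP in the gas phase.

What does the vibrational ground state do to that number? With zero-point energy the calculation arrives at a barrier of 21.2 kcal/mol above the separated molecules, in electronic energy with zero-point energy at ωB97M-V/def2-TZVP//B3LYP-D3(BJ)/def2-SVP in the gas phase.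

What about heat content? The enthalpy of activation is the difference in enthalpy between the transition state and the starting molecules. The step has a barrier of 20.6 kcal/mol above the separated molecules, in enthalpy at ωB97M-V/def2-TZVP//B3LYP-D3(BJ)/def2-SVP in the gas phase.

Where does free energy place the saddle point? The harmonic treatment brings a barrier of 34.2 kcal/mol above the separated molecules, in free energy (harmonic, 1 atm) at ωB97M-V/def2-TZVP//B3LYP-D3(BJ)/def2-SVP in the gas phase. Grimme's treatment of the low modes brings a barrier of 35.2 kcal/mol above the separated molecules, in free energy (low modes after Grimme, 1 atm) at ωB97M-V/def2-TZVP//B3LYP-D3(BJ)/def2-SVP in the gas phase.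

Does the standard state matter? The harmonic value for it is a barrier of 32.4 kcal/mol above the separated molecules, in free energy (harmonic, 1 M) at ωB97M-V/def2-TZVP//B3LYP-D3(BJ)/def2-SVP in the gas phase. With the low modes after Grimme, the step has a barrier of 33.3 kcal/mol above the separated molecules, in free energy (low modes after Grimme, 1 M) at ωB97M-V/def2-TZVP//B3LYP-D3(BJ)/def2-SVP in the gas phase.

So far every count has begun at the separated molecules. For two partners, the count can also begin at the complex that they form. From that minimum the calculation yields a barrier of 21.9 kcal/mol above the complex of the two partners, in electronic energy at ωB97M-V/def2-TZVP//B3LYP-D3(BJ)/def2-SVP in the gas phase. The free-energy counterpart is a barrier of 25.4 kcal/mol above the complex of the two partners, in free energy (harmonic, 1 M) at ωB97M-V/def2-TZVP//B3LYP-D3(BJ)/def2-SVP in the gas phase.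

How far apart do the two zeros lie at the level of the geometries?

Counted from the complex of the two partners the barrier in electronic energy at B3LYP-D3(BJ)/def2-SVP in the gas phase is 5.4 kcal/mol higher than counted from the separated molecules. The depth of the complex is no sharp number here: in a double-zeta basis close partners borrow each other's basis functions, and that lowers both the complex and the transition state by a few kcal/mol against the separated molecules.

Where does the step lead?

The path ends with a -32.7 kcal/mol reaction energy between the minima at the two ends of the path, in electronic energy at ωB97M-V/def2-TZVP//B3LYP-D3(BJ)/def2-SVP in the gas phase.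

The geometry level has a -28.5 kcal/mol reaction energy between the minima at the two ends of the path, in electronic energy at B3LYP-D3(BJ)/def2-SVP in the gas phase.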